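`CO[C:8]1=[C:2](c2ccccn2)[CH2:7][C:9](=O)[O:4][CH2:5]1`

Two groups stand on the carbon-carbon double bond of the reactant: a methoxy group on C8 and, on C2, a pyridyl group bound through the ring carbon next to its nitrogen. The positions next to these two carbons carry neither group. C7, attached to C2, and C5, attached to C8, are methylene carbons with two hydrogens each. The remaining two ring atoms are the carbonyl carbon C9, which also bears an oxygen outside the ring, and the ring oxygen O4. These two are joined to each other, with C9 attached to C7 and O4 attached to C5. With its labels the reactant is `CO[C:8]1=[C:2](c2ccccn2)[CH2:7][C:9](=O)[O:4][CH2:5]1`. Without them it is `COC1=C(c2ccccn2)CC(=O)OC1`, a six-membered ring of five carbon atoms and one oxygen atom, with the pyridyl ring as a separate substituent.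

The whole reaction is drawn as `CO[C:8]1=[C:2](c2ccccn2)[CH2:7][C:9](=O)[O:4][CH2:5]1>>CO[C:8]([C:2](c1ccccn1)=[CH2:7])=[CH2:5].O=[C:9]=[O:4]`. The ring opens at two places: C7-C9 breaks and C5-O4 breaks. No new bond is drawn between atoms that were apart in the reactant. In the same step, C7-C2 rises to a double bond, C8-C5 rises to a double bond, O4-C9 rises to a double bond, and C2-C8 drops to a single bond.

Two molecules come out of the ring. One is carbon dioxide, `O=[C:9]=[O:4]`, made up of C9, O4 and the carbonyl oxygen. The other is the diene `[CH2:5]=[C:8](OC)[C:2](=[CH2:7])c1ccccn1`, whose four-carbon chain runs C5, C8, C2, C7. The methoxy group stays on C8 and the pyridyl group stays on C2, so both groups now sit on the two inner carbons of the diene. C5 and C7 are its two methylene ends, each still with its two hydrogens. The pyridyl ring is drawn unchanged on both sides of the arrow.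

This reaction's class has a card, which rests on 38 reactions of our own computing; each is, as drawn, a retro-hetero-Diels-Alder loss of carbon dioxide from a 3,6-dihydro-2-pyranone to a diene, and has a path that joins its two ends; all of them start from a 3,6-dihydro-2-pyranone with groups at positions 4 and 5, and have an aryl or hetaryl group as their varied group; this reaction, of which the same holds, is not among them. The level is ωB97M-V/def2-TZVP//B3LYP-D3(BJ)/def2-SVP in the gas phase, the energies are electronic, and a barrier counts from the minimum at the reactant end of the path. The card's barriers have a median of 44.5 kcal/mol, which is the card's estimate for this reaction; eight of ten lie between 43.0 kcal/mol and 48.5 kcal/mol. As an estimate for a member left out, the median of the others has a mean absolute error of 1.7 kcal/mol; for 71% of the members it lies within two kcal/mol. For this reaction the calculation gives a barrier of 47.4 kcal/mol. Against the card's middle eight tenths this barrier lies inside the span. The estimate missed by 2.9 kcal/mol, too low; that is larger than the card's mean error of 1.7 kcal/mol. At the saddle point, for C7-C9 eight of ten of the card's reactions have 1.70 Å to 1.78 Å; their median, the estimate, is 1.75 Å, and the calculation gives 1.71 Å, 0.04 Å from it; for C5-O4 eight of ten of the card's reactions have 2.17 Å to 2.25 Å; their median, the estimate, is 2.22 Å, and the calculation gives 2.21 Å, 0.01 Å from it. As judged by how far its bonds have changed, the saddle point is central.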